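`C=C[CH2:8][NH:6][C:7](C)(C)[CH3:2]`

C7 carries three methyl groups, C2 among them, and is bonded to N6. N6 carries one hydrogen and is bonded to C8. C8 carries H8, a second hydrogen and a vinyl group. The reaction as drawn is `C=C[CH2:8][NH:6][C:7](C)(C)[CH3:2]>>C=C/[CH:8]=[NH+:6]/[C-:7](C)C.[CH4:2]`. Two bonds break, C7-C2 and C8-H8, and one forms, C2-H8. The methyl carbon C2 thus leaves with the former H8 as methane, and the remaining fragment carries a positive charge on N6 and a negative charge on C7.

What should such a step cost? The forecaster reasoned that breaking two single bonds while forming one carbon-hydrogen bond and a polarized pi bond would be strongly uphill. The barrier was expected to lie well above the reaction energy.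

Where should the transition state lie, and how should the path run? A strongly endothermic step should have a late transition state that resembles the products. The forecaster reasoned that C8-H8 would lengthen first, since loosening that bond would build iminium character on N6 and weaken C7-C2. The C2-H8 bond should tighten only as the methyl departs. The forecaster concluded that the scission of C7-C2 would complete behind the transition state and that the path would run in two stages.

From here on, energies are given in electronic energy at B3LYP-D3(BJ)/def2-SVP in the gas phase, unless something else is named, and a barrier is counted from the minimum at the reactant end of the path. For the bonds, the bond orders are of Wiberg's kind, in the IAO basis. The bonds to look at on the climb are C7-C2, C8-H8 and C2-H8. 49% into the stretch of the path in which the bonds change, the electronic energy at B3LYP-D3(BJ)/def2-SVP in the gas phase stands at 63.6 kcal/mol above the minimum at the reactant end of the path; C2-H8 is 1.79 Å long (bond order 0.14), C7-C2 is 2.35 Å long (0.58), C8-H8 is 1.14 Å long (0.79).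

Where does the transition state lie? The transition state comes at 63% of the stretch of the path in which the bonds change. The blind forecast that the transition state would be late does not hold: judged by how far the bond changes have come, the transition state is central.

How high is the saddle point? The calculation gives a barrier in electronic energy above the minimum at the reactant end of the path at B3LYP-D3(BJ)/def2-SVP in the gas phase that comes to 70.5 kcal/mol. Beside it stands a barrier in electronic energy above the minimum at the reactant end of the path at ωB97M-V/def2-TZVP//B3LYP-D3(BJ)/def2-SVP in the gas phase that comes to 79.1 kcal/mol. On the height, the blind forecast of 82.0 kcal/mol for the barrier in electronic energy above the minimum at the reactant end of the path at B3LYP-D3(BJ)/def2-SVP in the gas phase lies 11.5 kcal/mol over the calculated value.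

Do C8-H8 and C2-H8 change together or one after the other? The blind forecast that C8-H8 would change before C2-H8 along the path stays open: the calculation does not settle it. Bond by bond, C7-C2 is half changed at 55% of the stretch of the path in which the bonds change, C8-H8 is half changed at 65% of that stretch, and C2-H8 is half changed at 65% of that stretch. The forecaster's guess that C8-H8 would lengthen first does not hold: C7-C2 changes ahead of it.

And how many stages does the path have? The blind forecast that the path would run in two stages does not hold: the path runs in one stage.

The same three bonds, C7-C2, C8-H8 and C2-H8, come up once more on the far side of the saddle point. 98% into the stretch of the path in which the bonds change, the electronic energy at B3LYP-D3(BJ)/def2-SVP in the gas phase stands at 45.2 kcal/mol above the minimum at the reactant end of the path; C2-H8 is 1.10 Å long (bond order 0.91), C7-C2 is 2.62 Å long (0.04), C8-H8 is 1.89 Å long (0.06).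

The point at 98% of that stretch is not the path's end: its energy stands 18.7 kcal/mol above the minimum at the product end of the path. The calculation gives a reaction energy in electronic energy between the minima at the two ends of the path at B3LYP-D3(BJ)/def2-SVP in the gas phase that comes to 26.5 kcal/mol. On the same geometries the more reliable ωB97M-V/def2-TZVP gives this step a reaction energy of +37.0 kcal/mol.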